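`C[N+:9]([B-:8](F)(F)[CH2:2][C:4](c1ccccc1Cl)=[CH2:6])=[CH2:7]`

Two bonds concern you here, C6-C7 to be made and C2-B8 to be broken, and you can read both off the reaction as drawn: `C[N+:9]([B-:8](F)(F)[CH2:2][C:4](c1ccccc1Cl)=[CH2:6])=[CH2:7]>>C[N:9]([B:8](F)F)[CH2:7][CH2:6][C:4](c1ccccc1Cl)=[CH2:2]`. The step drawn here, read from left to right, is a transfer of the allyl group from boron to the imine carbon within the adduct of an allylborane with an imine, over a ring of six, giving an aminoborane.

Take the left side. What is this molecule? It is one species, neutral overall, with two formal charges: negative on B8 and positive on N9, and these two atoms are bonded to each other. N9 holds C7 by a double bond, and C7 is a methylene end. B8 holds C2, a methylene carbon, and C2 is joined to C4 by a single bond. C4 holds C6 by a double bond, and C6 is a methylene end as well. What else do you find at these atoms? B8 carries two fluorines. N9 carries a methyl group. C4 carries a phenyl ring, with a chlorine on the ring carbon next to the point of attachment.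

Now the right side. This is again one molecule, and it has no formal charges. C6-C7 is the new bond, and C2-B8 is lost. What becomes of the double bonds? N9-C7 drops to a single bond. C6-C4 drops to a single bond. C4-C2 rises to a double bond. The chain from N9 now runs through C7 and C6 to C4, and C2 is the methylene end.

Throughout this class one molecule becomes another; the geometries, the harmonic frequencies and the energies all come from one level, B3LYP-D3(BJ)/def2-SVP in the gas phase; both reaction energies are differences between the reactant and the product, each at its lowest located minimum, product side less reactant side. The correction of this step is +1.8 kcal/mol: its reaction energy is -24.7 kcal/mol in electronic energy and -22.9 kcal/mol with zero-point energy. With the count of molecules unchanged no vibration is won from free motion or lost to it; each vibration holds zero-point energy even at absolute zero, and the correction comes from how stiff the vibrations are on either side. Taking every class together, over 17,607 computed steps in which one molecule becomes another, none larger than 26 non-hydrogen atoms, the corrections have 0.0 kcal/mol as their median, and four in five of them lie from -0.9 kcal/mol to +1.9 kcal/mol; where no class is known, the rule by the count of molecules adds nothing to the electronic reaction energy; keep a margin of 1.9 kcal/mol. In this one class 192 steps are counted: median correction +1.8 kcal/mol, four fifths of them between +1.5 kcal/mol and +2.1 kcal/mol; this step lies inside that range. With the class known, add 1.8 kcal/mol to a further step's electronic reaction energy to get the one with zero-point energy, with a margin of 0.3 kcal/mol (how far that range reaches from its median: at least four in five of the counted steps stay within that margin); both margins are on the correction between the two kinds of energy, neither on the level's own error. Worked on this step, the rule by the count of molecules keeps -24.7 kcal/mol; the calculation has -22.9 kcal/mol; the two lie 1.8 kcal/mol apart, inside the count's margin of 1.9 kcal/mol. The class's rule on this step: -24.7 kcal/mol plus 1.8 kcal/mol gives -22.9 kcal/mol, which is the computed value to the tenth; of the two the class's rule lands nearer.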